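How high is the barrier of the step `C/[N:6]=[C:1](\C)[O:4][c:3]1ccccc1-c1ccoc1>>C[N:6]([C:1](C)=[O:4])[c:3]1ccccc1-c1ccoc1`, and how far does that number differ from level to level?

Start with the reactant as drawn. C1 carries a methyl group and is joined to O4 by a single bond and to N6 by a double bond. N6 carries a second methyl group. O4 links C1 to C3, a carbon of a benzene ring, and the ring carbon next to C3 bears a furan ring. In the product, N6 is bonded to C3, to C1 and to its methyl group, and C1 is the carbon of an acetyl group. The furan ring and both methyl groups keep their places.

The structures fix the bond changes. C3-N6 forms and C3-O4 breaks, so the aryl group passes from O4 to N6. O4-C1 rises to a double bond, and C1-N6 drops to a single bond.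

As drawn, from left to right, this step is a Chapman rearrangement.

The saddle point and the minima on both sides were optimised at B3LYP-D3(BJ)/def2-SVP in the gas phase, and every other level here is a single point on those geometries. What barrier does each level give, what reaction energy goes with it, and what separates each single point from the geometry's own level?

Barriers are counted from the reactant at its lowest located minimum; unless something else is named they are given in electronic energy, in the gas phase, at B3LYP-D3(BJ)/def2-SVP.

For the passage of the aryl group, the calculation finds a 40.0 kcal/mol barrier in electronic energy above the reactant at its lowest located minimum at B3LYP-D3(BJ)/def2-SVP in the gas phase. The first single point yields a 40.4 kcal/mol barrier in electronic energy above the reactant at its lowest located minimum at B3LYP/def2-SVP//B3LYP-D3(BJ)/def2-SVP in the gas phase. The next one gives a 43.6 kcal/mol barrier in electronic energy above the reactant at its lowest located minimum at M06-2X/6-31G(d)//B3LYP-D3(BJ)/def2-SVP in the gas phase. Changing the basis set then brings a 43.3 kcal/mol barrier in electronic energy above the reactant at its lowest located minimum at M06-2X/def2-TZVP//B3LYP-D3(BJ)/def2-SVP in the gas phase. The last single point comes to a 38.3 kcal/mol barrier in electronic energy above the reactant at its lowest located minimum at PBE0-D3(BJ)/def2-TZVP//B3LYP-D3(BJ)/def2-SVP in the gas phase.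

Now the two ends of the path. Reactant and product are separated by a -21.8 kcal/mol reaction energy in electronic energy between the separate, relaxed molecules of the two sides at B3LYP-D3(BJ)/def2-SVP in the gas phase. The first single point has a -18.7 kcal/mol reaction energy in electronic energy between the separate, relaxed molecules of the two sides at B3LYP/def2-SVP//B3LYP-D3(BJ)/def2-SVP in the gas phase. The next entry is a -19.7 kcal/mol reaction energy in electronic energy between the separate, relaxed molecules of the two sides at M06-2X/6-31G(d)//B3LYP-D3(BJ)/def2-SVP in the gas phase. With the other basis set stands a -19.5 kcal/mol reaction energy in electronic energy between the separate, relaxed molecules of the two sides at M06-2X/def2-TZVP//B3LYP-D3(BJ)/def2-SVP in the gas phase. The last single point has a -21.1 kcal/mol reaction energy in electronic energy between the separate, relaxed molecules of the two sides at PBE0-D3(BJ)/def2-TZVP//B3LYP-D3(BJ)/def2-SVP in the gas phase.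

What, then, separates the barriers? Take the dispersion term on its own: at B3LYP-D3(BJ)/def2-SVP, in electronic energy, the D3(BJ) dispersion term moves the barrier, counted from the reactant at its lowest located minimum, by 0.4 kcal/mol, which counts as about the same. Then, going from B3LYP-D3(BJ)/def2-SVP to M06-2X/6-31G(d)//B3LYP-D3(BJ)/def2-SVP, in electronic energy in the gas phase, raises the barrier, counted from the reactant at its lowest located minimum, by 3.6 kcal/mol. With the change of basis set, going from B3LYP-D3(BJ)/def2-SVP to M06-2X/def2-TZVP//B3LYP-D3(BJ)/def2-SVP, in electronic energy in the gas phase, raises the barrier, counted from the reactant at its lowest located minimum, by 3.3 kcal/mol. Finally, going from B3LYP-D3(BJ)/def2-SVP to PBE0-D3(BJ)/def2-TZVP//B3LYP-D3(BJ)/def2-SVP, in electronic energy in the gas phase, lowers the barrier, counted from the reactant at its lowest located minimum, by 1.7 kcal/mol.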